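Student: Which bonds change when this molecule opens, and what barrier does the step have?

Tutor: Take the drawing, `Brc1ccc([C@@H:9]2[CH:5]=[CH:4][O:6]2)cc1>>Brc1ccc(/[CH:9]=[CH:5]/[CH:4]=[O:6])cc1`, and read off what sits at the reacting atoms.

As drawn, from left to right, this step is a four-electron ring opening of a 2H-oxete.

In the reactant, C9 carries one hydrogen and a phenyl ring with a bromine para to the point of attachment, and C9 is also bonded to C5 and O6. C5 and C4 each carry one hydrogen, and they share the carbon-carbon double bond of the reactant. O6 carries no further group and links C4 to C9. The four atoms C9, C5, C4 and O6 make up a four-membered ring. C9 is a stereocentre in the reactant, with one configuration drawn, and the product has no stereocentre.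

Now read across the arrow. O6-C9 breaks, and the ring is open. C5-C9 rises to a double bond. C4-C5 drops to a single bond. O6-C4 rises to a double bond, and C4 becomes the carbonyl carbon of an aldehyde group. In the product, the bromophenyl ring and the aldehyde group stand trans on C5-C9.

Every structure stays as optimised in the gas phase; a solvent model changes the energy alone; the zero of every barrier is the reactant at its lowest located minimum; all barriers rest on electronic energies from B3LYP-D3(BJ)/def2-SVP.

From a conductor-like polarizable continuum model of acetonitrile to the SMD (solvation model based on density) continuum model of acetonitrile this step's barrier goes from 15.1 kcal/mol to 15.6 kcal/mol, a shift of +0.5 kcal/mol with the change of model.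

Among the steps counted for the class, 318 in all, the same change of model shifts the barrier by +0.3 kcal/mol in the median, and by +0.1 kcal/mol to +0.5 kcal/mol in eight of ten; this step belongs to those counted and lies at the upper edge of that span.

As for a further step of this class, its barrier in the conductor-like model of acetonitrile plus 0.3 kcal/mol stands for the one in the SMD model of acetonitrile; the margin on that is 0.2 kcal/mol, the span's greatest distance from the median; no error of a continuum model is in that margin, only the spread of the shift; the margin of this class is larger than half of its median shift (0.2 kcal/mol against 0.3 kcal/mol): in eight of ten counted steps the barrier shifts the same way, by +0.1 kcal/mol at one end and +0.5 kcal/mol at the other.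

This step's barrier by the rule is 15.1 kcal/mol plus 0.3 kcal/mol, which is 15.4 kcal/mol, and the calculation in the SMD model of acetonitrile has 15.6 kcal/mol; the gap, 0.2 kcal/mol, lies inside the margin; the barrier in the conductor-like model of acetonitrile, left as it is, lies 0.5 kcal/mol from the value computed in the SMD model of acetonitrile.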